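`C[N+:6]([C-:2](c1cc(F)cc(F)c1)[CH:7]=[CH2:5])=[CH2:4]>>C[N:6]1[C:2](c2cc(F)cc(F)c2)=[CH:7][CH2:5][CH2:4]1`

`C[N+:6]([C-:2](c1ccccc1F)[CH:7]=[CH2:5])=[CH2:4]>>C[N:6]1[C:2](c2ccccc2F)=[CH:7][CH2:5][CH2:4]1`

The pair shown is made of two reactions of a single class: each time, from left to right as drawn, a 1,5-electrocyclisation of a C-vinyl azomethine ylide.

The single change between the two structures: the 3,5-difluorophenyl member has fluorines on both meta positions of its aryl ring, and the 2-fluorophenyl member has one fluorine on an ortho position. The rest of the drawing is shared, so one account covers both. Left-hand side, each time: an open chain with formal charges, plus on N6 and minus on C2. N6 has a double bond to the methylene end C4. C2 carries the aryl group and a vinyl group, with C7 double-bonded to the methylene end C5. Right-hand side, each time: a neutral five-membered ring containing one nitrogen. Going round it: N6, C2, C7, C5, C4, back to N6. The one new bond is C4-C5, which closes the ring. N6-C4 drops to a single bond, C7-C5 drops to a single bond, and C2-C7 rises to a double bond. Both formal charges are gone. The aryl group stands on C2 on both sides, directly on one end of C2-C7. Relative to the new bond, N6 lies between C2 and C4, and C7 lies between C2 and C5. The fluorines stand on the aryl ring, away from every bond that changes.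

A difference of 1.0 kcal/mol or less is too close to call; above that, the lower reaction energy is the more negative or less positive one; what is compared throughout is the reaction energy at B3LYP-D3(BJ)/def2-SVP in the gas phase; one definition serves both members: right-hand side less left-hand side, taken between the reactant and the product, each at its lowest located minimum; the structures of reactants and products were optimised once, at B3LYP-D3(BJ)/def2-SVP, and their harmonic frequencies come from that level too; free energy is meant at 298.15 K, with each molecule as an ideal gas at 1 atm.

In electronic energy the 3,5-difluorophenyl member shows a reaction energy of -38.1 kcal/mol, the 2-fluorophenyl member one of -36.6 kcal/mol; the two differ by 1.5 kcal/mol, with the 3,5-difluorophenyl member the lower.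

The 3,5-difluorophenyl member has a reaction energy of -35.4 kcal/mol in free energy, the 2-fluorophenyl member one of -34.1 kcal/mol; the 3,5-difluorophenyl member's reaction energy is the lower of the two, by 1.3 kcal/mol.

Subtracting the 3,5-difluorophenyl member's reaction energy from the 2-fluorophenyl member's gives the energy of a formal exchange: the 2-fluorophenyl member's reaction forwards, the 3,5-difluorophenyl member's backwards.

From electronic energy to free energy, +2.7 kcal/mol is the shift of the 3,5-difluorophenyl member's reaction energy and +2.5 kcal/mol that of the 2-fluorophenyl member's; with its sign, the difference is +1.5 kcal/mol before and +1.3 kcal/mol after the change, 0.2 kcal/mol apart.

The count for this class covers 154 pairs built from 112 reactions: this change of the kind of energy shifts a reaction energy by 2.7 kcal/mol and the difference within a pair by 0.3 kcal/mol, median sizes; in eight pairs out of ten the difference changes by at most 0.8 kcal/mol; ranking is possible in electronic energy for 132 pairs: in free energy the ranking comes out the same in 125, opposite in none, too close to call in 7; this pair was itself counted for the class.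

For one more pair from the class, no correction is applied: the difference in electronic energy is taken over in free energy, and eight times out of ten that misses by 0.8 kcal/mol or less; in 125 of the 132 ranked pairs the lower member stays the same; single reaction energies are shifted at least twice as much, 2.7 kcal/mol against 0.3 kcal/mol in the median; whether the harmonic treatment is right in itself, these counts do not say.

Held against that rule, this pair's difference changes by 0.2 kcal/mol, within the rule's 0.8 kcal/mol; the ranking is the same both times: the 3,5-difluorophenyl member lies lower in electronic energy and in free energy.

How often such an estimate holds was counted on some computed cases of the class; for further cases it may hold less often.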